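Question: for the closure of the open-chain diene `C/C=C(N)\C(C)=C/N` to the bicyclic product `C[C@H]1[C@@]2(C)[C@H](N)[C@@]12N`, what did a forecast from the structures alone say about the barrier, the new bonds and the transition state, and what does the calculation say item by item?

The forecaster could see the two drawn structures, the list of bonds that change, the method and the medium. It saw no energy, no distance and no bond order. With labels the step is `C[C:8](=[CH:9]/N)/[C:4](N)=[CH:6]\C>>C[C@:8]12[C@H:9](N)[C@@:4]1(N)[C@H:6]2C`. The drawing shows this much. The chain runs from C9 through C8 and C4 to C6, with a double bond at either end and a single bond between C8 and C4 in the middle. C9 carries an amino group and a hydrogen, C4 carries the other amino group, C8 carries a methyl group, and C6 carries a methyl group and a hydrogen. In the product C4-C9 forms and C8-C6 forms, so each end carbon of the chain is joined to the inner carbon on the opposite side. C4-C6 drops to a single bond, and C8-C9 drops to a single bond. The link between C8 and C4 remains and becomes the edge shared by two three-membered rings.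

Now the forecast. The forecaster reasoned that a crossed closure of two double bonds should be costly and that the product should lie well above the open diene in energy. It expected the two amino groups to bring the barrier down somewhat from the value of an unsubstituted chain, while the barrier should still be very high. The forecaster argued that the amino groups on C9 and C4 should polarise the chain, so that the bond between these two carbons should be closer to completion at the saddle point. The distance C4-C9 was therefore expected to be near that of a stretched single bond, and the distance C8-C6 was expected to be the longer one. The forecaster reasoned that an energetically unfavourable closure to such a product should pass through a late transition state.

Then the calculation, beginning with the geometry. At the saddle point the reacting atoms C4, C9, C8 and C6 form a ring of four atoms, and the structure has a single imaginary frequency of 347i cm-1. The bond between the two amino-bearing carbons comes out as C4-C9 at 1.61 Å at the transition state, against C4-C9 at 1.51 Å at the product end of the path. On this distance, the blind forecast of 2.05 Å for C4-C9 at the transition state is 0.44 Å longer than the calculated value. For the other new bond the optimised structure has C8-C6 at 2.18 Å, and the end of the path has C8-C6 at 1.50 Å at the product end of the path. The blind forecast of 2.30 Å for C8-C6 at the transition state is 0.12 Å longer than the calculated value and counts as a hit.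

The next question is how far the bonding has come at that geometry. One convention is needed here: by bond order is meant the Wiberg bond order in the IAO basis, by charge the IAO charge. The two new bonds show a bond order of 0.76 for C4-C9 at the transition state and a bond order of 0.55 for C8-C6. The two former double bonds show a bond order of 1.19 for C4-C6 and a bond order of 1.08 for C8-C9. Counted as progress, C4-C9 stands at 82% of its change in bond order, and C8-C6 stands at 57% of its change in bond order. In the computed bond orders the two forming bonds have made 70% of their change in bond order on average. As to where on the path the saddle point lies, the blind forecast that the transition state would be late holds: this is a late transition state.

The motion across the saddle point can be divided between the two new bonds: C8-C6 makes up 85% of the stretching of the two forming bonds in the imaginary mode.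

What remains is the energy. The convention is this: barriers are counted from the minimum at the reactant end of the path; unless something else is named they are given in electronic energy, in the gas phase, at B3LYP-D3(BJ)/def2-SVP. The two ends of the path are separated by a 33.0 kcal/mol reaction energy in electronic energy between the minima at the two ends of the path at B3LYP-D3(BJ)/def2-SVP in the gas phase. The climb to the saddle point is a barrier in electronic energy above the minimum at the reactant end of the path at B3LYP-D3(BJ)/def2-SVP in the gas phase that comes to 77.1 kcal/mol. For the height of that climb, the blind forecast of 52.0 kcal/mol for the barrier in electronic energy above the minimum at the reactant end of the path at B3LYP-D3(BJ)/def2-SVP in the gas phase lies 25.1 kcal/mol under the calculated value.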